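Frontier orbitals first, and for those the two molecules need their names. Partner A is `Cl[C:1]#[N+:7][N-:9]c1ccccc1`, which bears C1, N7 and N9, and partner B is `[CH:6]#[C:8]C(=O)N(C)C`, which bears C6 and C8. For partner A the calculation places the HOMO of partner A at -6.1 eV at B3LYP-D3(BJ)/def2-SVP and the LUMO of partner A at -2.4 eV at B3LYP-D3(BJ)/def2-SVP. Partner B has the HOMO of partner B at -6.8 eV at B3LYP-D3(BJ)/def2-SVP and the LUMO of partner B at -0.9 eV at B3LYP-D3(BJ)/def2-SVP. Which crossing of filled and empty orbitals has the narrower gap? Here, the gap from the HOMO of partner B to the LUMO of partner A at B3LYP-D3(BJ)/def2-SVP, 4.4 eV, is smaller than the gap from the HOMO of partner A to the LUMO of partner B at B3LYP-D3(BJ)/def2-SVP, 5.2 eV.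

Now the drawing: `Cl[C:1]#[N+:7][N-:9]c1ccccc1.CN(C)C(=O)[C:8]#[CH:6]>>CN(C)C(=O)[c:8]1[n:9](-c2ccccc2)[n:7][c:1](Cl)[cH:6]1`. The step drawn here, read from left to right, is a 1,3-dipolar cycloaddition of a nitrile imine to an alkyne.

Reading the labels on partner A: C1 carries the chlorine and is bonded to N7, N7 is bonded to N9, and N9 carries the phenyl ring. On partner B, C8 carries the dimethylamide group, and C6 is the terminal carbon with its hydrogen. Two bonds form, C1-C6 and N9-C8. The product is drawn with a five-membered ring. Open points: do the two new bonds start together, or does one start alone? How long are they at the saddle point, and where does that point lie on the path?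

The saddle point has a single imaginary frequency of 229i cm-1, and there the reacting atoms form a ring of five atoms. Its forming bonds show lengths of 2.37 Å for C1-C6 and 2.61 Å for N9-C8 at the transition state. For comparison, the finished ring has a C1-C6 distance of 1.42 Å at the product end of the path and an N9-C8 distance of 1.37 Å. Bond orders are Wiberg bond orders in the IAO basis and charges are IAO charges, at B3LYP-D3(BJ)/def2-SVP. How far has each new bond come? C1-C6 stands at 14% of its change in bond order at the transition state, and N9-C8 stands at 8% of its change in bond order. And the bonds inside the partners? The same structure has a bond order of 2.00 for C1-N7, a bond order of 1.46 for N7-N9 and a bond order of 2.65 for C6-C8. The saddle point is early. The path has a single stage, and along the path C1-C6 changes before N9-C8.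

Which way has charge moved by this point? Partner A has given up 0.04 e of charge at the transition state, and partner B has taken up 0.04 e of charge at the transition state.

How high is the climb? Unless something else is named, barriers are counted from the complex of the two partners and given in electronic energy, in the gas phase, at ωB97M-V/def2-TZVP//B3LYP-D3(BJ)/def2-SVP. The calculation gives a 6.8 kcal/mol barrier at ωB97M-V/def2-TZVP//B3LYP-D3(BJ)/def2-SVP in the gas phase, in electronic energy, above the complex of the two partners. What does it cost to bend each partner into shape? Here, the electronic distortion energy of partner B at B3LYP-D3(BJ)/def2-SVP in the gas phase, 2.6 kcal/mol, is smaller than that of partner A, 5.7 kcal/mol. Between the bent partners there is an electronic interaction energy of -13.8 kcal/mol between the two distorted partners at the transition state at B3LYP-D3(BJ)/def2-SVP in the gas phase. Where does the step end? The path closes with a -111.0 kcal/mol reaction energy at ωB97M-V/def2-TZVP//B3LYP-D3(BJ)/def2-SVP in the gas phase, in electronic energy, between the minima at the two ends of the path.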